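`C/[N:5]=[N+:8](\C)[N-:7]C(=O)C(F)(F)F.C/[CH:3]=[CH:9]/[N+](=O)[O-]`

The bonds to be made join N5 to C3 and N7 to C9 in `C/[N:5]=[N+:8](\C)[N-:7]C(=O)C(F)(F)F.C/[CH:3]=[CH:9]/[N+](=O)[O-]>>C[N:5]1[N:8](C)[N:7](C(=O)C(F)(F)F)[C@@H:9]([N+](=O)[O-])[C@@H:3]1C`.

The step drawn here, read from left to right, is a 1,3-dipolar cycloaddition of an azimine to an alkene.

N5-N8 drops to a single bond, and C3-C9 drops to a single bond. No pair of atoms bonded on the reactant side stands unbonded on the product side. The reactant side holds two molecules. The azimine is an open chain of three nitrogens, N5, N8 and N7. N5 carries a methyl group and is double-bonded to N8. N8 carries another methyl group and the formal positive charge, and is single-bonded to N7. N7 carries the formal negative charge and a trifluoroacetyl group. The alkene has its double bond between C3 and C9, drawn trans: C3 carries a methyl group and a hydrogen, C9 a nitro group and a hydrogen. The product side holds one molecule, a five-membered ring with the atoms in the sequence N5, N8, N7, C9, C3. The methyl-bearing carbon C3 is bonded to N5, and the nitro-bearing carbon C9 is bonded to N7, the nitrogen with the trifluoroacetyl group. The formal charges on N8 and N7 are gone in the product, where each of the three ring nitrogens is neutral and has three neighbours through single bonds. C3 and C9 are stereocentres in the product, each drawn with a defined configuration.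

One set of geometries, optimised at B3LYP-D3(BJ)/def2-SVP, serves both levels; reaction energies are differences between the separate, relaxed molecules of the two sides; the energies are electronic, in the gas phase. For this step the calculation gives a reaction energy of -47.7 kcal/mol at B3LYP-D3(BJ)/def2-SVP and of -35.2 kcal/mol at B3LYP-D3(BJ)/def2-TZVP, a shift of +12.5 kcal/mol. For this class (232 counted steps), shifts run from +8.5 kcal/mol to +11.5 kcal/mol in eight cases of ten, with a median of +10.0 kcal/mol; among those counted, this step lies over that span. With a further step of this class in hand, the estimate of the reaction energy at B3LYP-D3(BJ)/def2-TZVP is the value at B3LYP-D3(BJ)/def2-SVP plus 10.0 kcal/mol; the margin is 1.5 kcal/mol, as far as that span reaches from the median; what the margin covers is the shift's spread among the counted steps, not the error of either level. This step by the rule: -47.7 kcal/mol plus 10.0 kcal/mol comes to -37.7 kcal/mol, where B3LYP-D3(BJ)/def2-TZVP gives -35.2 kcal/mol, a gap of 2.5 kcal/mol, outside the margin. For steps of this kind the more reliable ωB97M-V/def2-TZVP puts the reaction energy about 12 kcal/mol lower than B3LYP-D3(BJ)/def2-TZVP does, which would make it about -47 kcal/mol for this step.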